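`[O:4]=[CH2:6].C/N=[CH:9]/C`

What has to happen to the bonds? C9-H9 breaks, C6-H9 forms and C9-O4 forms, while C6-O4 drops to a single bond. The partners are `C=O` and `C/C=N/C`, and the whole change is `[O:4]=[CH2:6].C/N=[CH:9]/C>>C/N=[C:9](/C)[O:4][CH3:6]`. H9 leaves the imine carbon C9 and ends on the methylene carbon C6; O4 takes its place on C9, and the result is `C/N=[C:9](/C)[O:4][CH3:6]`. At the saddle point the reacting atoms O4, C6, H9 and C9 form a ring of four atoms.

Before any height is quoted, a sceptic asks what kind of number it is and where its zero lies. The convention is this: unless something else is named, an energy here is an electronic energy at B3LYP-D3(BJ)/def2-SVP in the gas phase, and a barrier is counted from the separated molecules. The saddle point and the minima on both sides were optimised at B3LYP-D3(BJ)/def2-SVP; each further level is a single point on those same geometries.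

How firmly does the height of this saddle point depend on the level named beside it? By how much does it differ once the same functional and basis set are used with the dispersion term left out? For this change the calculation finds that, in electronic energy in the gas phase, the change from B3LYP-D3(BJ)/def2-SVP to B3LYP/def2-SVP//B3LYP-D3(BJ)/def2-SVP raises the barrier, counted from the separated molecules, by 4.0 kcal/mol.

And what does a change of both functional and basis set do? Here, in electronic energy in the gas phase, the change from B3LYP-D3(BJ)/def2-SVP to M06-2X/def2-TZVP//B3LYP-D3(BJ)/def2-SVP raises the barrier, counted from the separated molecules, by 4.5 kcal/mol.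

Shifts alone leave one question open: how high is the barrier itself at each of the three levels? Taken in the same order of levels, on the geometries optimised at B3LYP-D3(BJ)/def2-SVP, the saddle point's and those of the minima on both sides, the barrier in electronic energy above the separated molecules in the gas phase comes to 56.9 kcal/mol at B3LYP-D3(BJ)/def2-SVP, 60.9 kcal/mol at B3LYP/def2-SVP and 61.4 kcal/mol at M06-2X/def2-TZVP.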